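Start at the reactant end of the path, where every bond stands as drawn on the left of this scheme: `C=C/[CH:4]=[N+:7](\C)[CH2-:9].C/[CH:8]=[CH:6]/OC(F)(F)F>>C=C[C@H:4]1[N:7](C)[CH2:9][C@@H:6](OC(F)(F)F)[C@@H:8]1C`.

The step drawn here, read from left to right, is a 1,3-dipolar cycloaddition of an azomethine ylide to an alkene.

As a synthetic chemist, I read the left side atom by atom. In `C=C/[CH:4]=[N+:7](/[CH2-:9])C`, C4 carries the vinyl group and is double-bonded to N7. N7 has the formal positive charge and a methyl group, and it is also bonded to C9, a methylene end with the formal negative charge. In the alkene `C/[CH:8]=[CH:6]/OC(F)(F)F`, C8 carries a methyl group, C6 carries the trifluoromethoxy group, and the double bond joins the two.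

Now the right side, `C=C[C@@H:4]1[C@@H:8](C)[C@H:6](OC(F)(F)F)[CH2:9][N:7]1C`. Two new bonds form: C4-C8 and C9-C6. C4 ends up bonded to the carbon with the methyl group, and C9 ends up bonded to the carbon with the trifluoromethoxy group. The atoms C4, N7, C9, C6 and C8 make up a five-membered ring. C4-N7 drops to a single bond, and C8-C6 drops to a single bond. N7 sits in the ring between C4 and C9 and keeps its methyl group, and the vinyl group stays on C4. The drawn product has no formal charges. The transition state in this calculation is exo, counted by the methyl group on C8.

For all the numbers here, the level is B3LYP-D3(BJ)/def2-SVP in the gas phase, the energies are given in electronic energy and a barrier is counted from the complex of the two partners, unless something else is named. For the bonds, bond orders are Wiberg bond orders in the IAO basis and charges are IAO charges.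

Where along the path does the transition state lie? The transition state is reached at 33% of the stretch of the path in which the bonds change. The atoms to look at there are C4 with C8 and C9 with C6. At 33% of the stretch of the path in which the bonds change, the electronic energy at B3LYP-D3(BJ)/def2-SVP in the gas phase is 5.5 kcal/mol above the complex of the two partners, with C4-C8 at 2.54 Å (bond order 0.21), C9-C6 at 2.32 Å (0.28).

How high is the barrier? The calculation gives a 5.5 kcal/mol barrier at B3LYP-D3(BJ)/def2-SVP in the gas phase, in electronic energy, above the complex of the two partners, alongside a 6.1 kcal/mol barrier at ωB97M-V/def2-TZVP//B3LYP-D3(BJ)/def2-SVP in the gas phase, in electronic energy, above the complex of the two partners.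

Is this transition state early or late? Early or late is judged here by the bond orders: on average the two forming bonds have come 24% of their way at the transition state (early under 40%, late over 60%), which makes it early; the place on the way, in per cent of the stretch, is a second measure. The path has a single stage.

Next, back to C4-C8 and C9-C6. At 76% of the stretch of the path in which the bonds change, the electronic energy at B3LYP-D3(BJ)/def2-SVP in the gas phase is 18.0 kcal/mol below the complex of the two partners, with C4-C8 at 2.11 Å (bond order 0.67), C9-C6 at 1.72 Å (0.86). At 76% of that stretch the path is not yet at its end: the energy there lies 31.1 kcal/mol above the minimum at the product end of the path. The whole step comes out with a -49.1 kcal/mol reaction energy at B3LYP-D3(BJ)/def2-SVP in the gas phase, in electronic energy, between the minima at the two ends of the path. For steps of this kind the more reliable ωB97M-V/def2-TZVP puts the reaction energy about 9 kcal/mol lower than B3LYP-D3(BJ)/def2-SVP does, which would make it about -58 kcal/mol for this step.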